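Student: What has to happen in this ring for it to lose dihydrogen, and how high is the barrier?

Tutor: Begin with the groups in the reaction as drawn, `C[N:10]1[CH2:4][CH:9]=[C:1](C(=O)C(F)(F)F)[CH2:8]1>>C[n:10]1[cH:4][cH:9][c:1](C(=O)C(F)(F)F)[cH:8]1.[H][H]`: a methyl group sits on N10, which is bonded to both C4 and C8, and a trifluoroacetyl group sits on C1, which is bonded to C8. The step drawn here, read from left to right, is a loss of dihydrogen from a five-membered ring (a 1,4-elimination across the ring).

Take the reactant, `C[N:10]1[CH2:4][CH:9]=[C:1](C(=O)C(F)(F)F)[CH2:8]1`, around its ring: N10, C4, C9, C1, C8, and back to N10. C4 and C8 are methylene carbons, and they are not bonded to each other. N10 lies between them on one side of the ring, and C9 and C1 lie between them on the other. C4 holds H4 and one further hydrogen; C8 holds H8 and one further hydrogen. C9 bears one hydrogen and shares the one ring double bond, C9-C1, with C1. The trifluoroacetyl group is a carbonyl carbon bonded to C1 and to a trifluoromethyl group, and it appears unchanged on both sides of the arrow.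

Now the bonds. Two break, H4-C4 and C8-H8, and one forms, H4-H8, which gives the dihydrogen, `[H][H]`. In the ring, C4-C9 rises to a double bond, C1-C8 rises to a double bond, and C9-C1 drops to a single bond.

The product, `C[n:10]1[cH:4][cH:9][c:1](C(=O)C(F)(F)F)[cH:8]1`, is a pyrrole: its ring has two carbon-carbon double bonds, and C4 and C8 now bear one hydrogen each.

The geometries come from B3LYP-D3(BJ)/def2-SVP; the barriers, electronic energies in the gas phase, count from the reactant at its lowest located minimum. Between B3LYP/def2-SVP and B3LYP-D3(BJ)/def2-SVP this step's barrier moves by -1.4 kcal/mol: from 45.9 kcal/mol to 44.5 kcal/mol. Its class, 159 steps computed alike, has a median of -1.5 kcal/mol for that change, with eight of ten from -2.1 kcal/mol to -0.9 kcal/mol: this step lies inside that span. Add the class's median to a barrier at B3LYP/def2-SVP: in eight of ten or more of these steps the sum lay within 0.6 kcal/mol of the barrier at B3LYP-D3(BJ)/def2-SVP; on a next step of the class allow for as much. On this step itself 45.9 kcal/mol with the median added gives 44.4 kcal/mol, 0.1 kcal/mol from the 44.5 kcal/mol at B3LYP-D3(BJ)/def2-SVP: within that allowance; taken as it is, the barrier at B3LYP/def2-SVP misses that at B3LYP-D3(BJ)/def2-SVP by 1.4 kcal/mol; this step is one of the 159 steps counted.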